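`Br[C:5]#[N+:7][O-:2].CO[C:9]1=[CH:1]C(=O)CCC1`

Let us start with the bonds. C5-C9 forms and O2-C1 forms, and these are the only two new bonds of the step. The partners are `Br[C:5]#[N+:7][O-:2]` and `CO[C:9]1=[CH:1]C(=O)CCC1`. In the first, C5 carries the bromine and is drawn triply bonded to N7, which bears a formal positive charge next to the negative O2. In the second, C9 carries the methoxy group and is doubly bonded to C1, which stands beside the ring carbonyl carbon. C9-C1 drops to a single bond. C5-N7 is drawn as a double bond in the product `CO[C@@:9]12CCCC(=O)[C@@H:1]1[O:2][N:7]=[C:5]2Br`. The reacting atoms O2, N7, C5, C9 and C1 form a ring of five at the transition state, and C9 and C1 become the two shared atoms of a bicyclic product.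

Now we write on the board what we want to know. How high is the barrier of this one saddle point? From where do we count it? What do other levels give on the same geometries, and what does a solvent model do to it?

Before any number we fix our convention: the level is ωB97M-V/def2-TZVP//B3LYP-D3(BJ)/def2-SVP in the gas phase and the energies are given in electronic energy, unless something else is named; a barrier is counted from the separated molecules. For the height, the calculation finds a barrier of 19.7 kcal/mol in electronic energy above the separated molecules at ωB97M-V/def2-TZVP//B3LYP-D3(BJ)/def2-SVP in the gas phase.

Next, the starting point of the count. For two molecules that react with each other there is a second place from which we can begin. For the same saddle point we then write down a barrier of 23.4 kcal/mol in electronic energy above the complex of the two partners at ωB97M-V/def2-TZVP//B3LYP-D3(BJ)/def2-SVP in the gas phase. How far apart do the two zeros lie at the level of the geometry itself? Here counted from the complex of the two partners the barrier in electronic energy at B3LYP-D3(BJ)/def2-SVP in the gas phase is 5.8 kcal/mol higher than counted from the separated molecules. Keep basis-set superposition in mind: with a double-zeta basis, partners that sit close use each other's basis functions, so the complex and the saddle point both come out a few kcal/mol too low relative to the separated molecules.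

Now we hold the structures fixed and change only the level. Side by side, with the saddle point and the minima on both sides kept as optimised at B3LYP-D3(BJ)/def2-SVP, the barrier in electronic energy above the separated molecules in the gas phase comes to 14.2 kcal/mol at B3LYP-D3(BJ)/def2-SVP, 10.8 kcal/mol at B3LYP-D3(BJ)/6-31G(d), 17.5 kcal/mol at PBE0-D3(BJ)/def2-TZVP and 19.7 kcal/mol at ωB97M-V/def2-TZVP. We can also write each as a shift on the board. For the first, set against B3LYP-D3(BJ)/def2-SVP, B3LYP-D3(BJ)/6-31G(d)//B3LYP-D3(BJ)/def2-SVP lowers the barrier, counted from the separated molecules, by 3.4 kcal/mol, both in electronic energy in the gas phase. For the second, set against B3LYP-D3(BJ)/def2-SVP, PBE0-D3(BJ)/def2-TZVP//B3LYP-D3(BJ)/def2-SVP raises the barrier, counted from the separated molecules, by 3.3 kcal/mol, both in electronic energy in the gas phase.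

The medium is what remains, with two solvents and two continuum models each. Starting with toluene, going from the gas phase to a conductor-like polarizable continuum model of toluene at B3LYP-D3(BJ)/def2-SVP, in electronic energy, raises the barrier, counted from the separated molecules, by 1.1 kcal/mol. With the other model of the same solvent, going from the gas phase to the SMD (solvation model based on density) continuum model of toluene at B3LYP-D3(BJ)/def2-SVP, in electronic energy, raises the barrier, counted from the separated molecules, by 1.4 kcal/mol. Turning to acetonitrile, going from the gas phase to a conductor-like polarizable continuum model of acetonitrile at B3LYP-D3(BJ)/def2-SVP, in electronic energy, raises the barrier, counted from the separated molecules, by 2.1 kcal/mol. And to close the column, going from the gas phase to the SMD (solvation model based on density) continuum model of acetonitrile at B3LYP-D3(BJ)/def2-SVP, in electronic energy, raises the barrier, counted from the separated molecules, by 1.1 kcal/mol.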